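How far does the barrier of this step shift between two kinds of calculation, and what do I allow for on a next step of its class?

Start with the groups on the reacting atoms, as they are drawn in `COC[NH2+:4][BH3-:5].C/[N:6]=[CH:2]/CC(F)(F)F>>COC[NH:4][BH2:5].C[NH:6][CH2:2]CC(F)(F)F`. As drawn, from left to right, this step is a transfer of two hydrogens from an amine borane to an imine. In the amine borane, N4 carries a positive formal charge and bears H4, a methoxymethyl group and B5. B5 carries a negative formal charge and bears H5 and two further hydrogens. In the imine, N6 bears a methyl group and is doubly bonded to C2. C2 bears one hydrogen and a methylene group that carries the trifluoromethyl group. Two bonds break, H4-N4 and B5-H5. Two bonds form, H4-N6 and H5-C2, and C2-N6 drops to a single bond. In the amine that results, N6 bears a hydrogen and C2 bears two. In the other product, N4 bears one hydrogen, B5 bears two, and neither atom carries a formal charge.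

The geometries come from B3LYP-D3(BJ)/def2-SVP; the barriers, electronic energies in the gas phase, count from the separated molecules. 15.1 kcal/mol at B3LYP/def2-SVP, 6.2 kcal/mol at B3LYP-D3(BJ)/def2-SVP: this step's barrier moves by -8.9 kcal/mol between the two. Among the 122 steps of its class computed alike the median move is -7.3 kcal/mol; between -8.3 kcal/mol and -5.9 kcal/mol lie eight of ten: this step lies under the lower end of that span. Take the barrier at B3LYP/def2-SVP of a next step computed alike and add the median of its class; the barrier at B3LYP-D3(BJ)/def2-SVP should lie within 1.4 kcal/mol of that: for eight of ten or more of the counted steps the allowance was enough. This step's own barriers, 15.1 kcal/mol at B3LYP/def2-SVP and 6.2 kcal/mol at B3LYP-D3(BJ)/def2-SVP, differ by 8.9 kcal/mol; counting the median in, the sum is 7.8 kcal/mol, the distance 1.6 kcal/mol: outside the allowance. This step is not among the 122 steps counted. With the geometries unchanged, a better level, ωB97M-V/def2-TZVP, gives this step a barrier of 14.7 kcal/mol.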